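The bonds to be made and broken are those between the labelled atoms of `COC(=O)[N-:5][N+:6](C)=[CH2:7].O=C[CH:4]=[CH2:9]>>COC(=O)[N:5]1[N:6](C)[CH2:7][C@H:4](C=O)[CH2:9]1`. The step drawn here, read from left to right, is a 1,3-dipolar cycloaddition of an azomethine imine to an alkene. The left side holds two molecules. The azomethine imine is an open chain of N5, N6 and C7: C7 is a methylene end, double-bonded to N6; N6 carries a methyl group and the formal positive charge; N5 carries the formal negative charge and a methoxycarbonyl group. The alkene is a three-carbon aldehyde: C9 is a methylene end, double-bonded to C4, and C4 carries a hydrogen and the formyl group. The right side holds one neutral molecule. C7-C4 is a new bond, joining the methylene end of the azomethine imine to the formyl-bearing carbon of the alkene. N5-C9 is the second new bond, joining the nitrogen with the methoxycarbonyl group to the methylene end of the alkene. No bond breaks outright: C7-N6 drops to a single bond, and C4-C9 drops to a single bond. The product is a saturated five-membered ring with N5, N6, C7, C4 and C9 in sequence; C7 and C9 are ring methylene groups, and C4 is a stereocentre with its configuration defined as drawn. One set of geometries, optimised at B3LYP-D3(BJ)/def2-SVP, serves both levels; reaction energies are differences between the separate, relaxed molecules of the two sides; electronic energies in the gas phase are used throughout. This step's reaction energy reads -40.0 kcal/mol at B3LYP/def2-SVP and -47.2 kcal/mol at B3LYP-D3(BJ)/def2-SVP: the reaction energy shifts by -7.2 kcal/mol. Within the class, over 238 counted steps, shifts run from -10.7 kcal/mol to -7.3 kcal/mol in eight cases of ten, with a median of -8.8 kcal/mol; this step, one of those counted, lies over that span. On a further step of the class, the reaction energy at B3LYP-D3(BJ)/def2-SVP is estimated as the one at B3LYP/def2-SVP less 8.8 kcal/mol, allowing 1.9 kcal/mol (how far that span reaches from its median); it is the shift's spread that the margin measures: how near either level comes to the true value is another matter. On this step: -40.0 kcal/mol less 8.8 kcal/mol gives -48.8 kcal/mol, against -47.2 kcal/mol at B3LYP-D3(BJ)/def2-SVP; the two values lie 1.6 kcal/mol apart, inside the margin; a step beyond the span's end nearer the median can still lie inside the margin, which is the span's longer side.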